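In `CC/[CH:4]=[CH:2]\[CH:1]=[CH2:7]` an ethyl group sits on C4, at one end of the four-carbon chain C4, C2, C1, C7, and C7 is a plain methylene end. In `O=C[CH:3]=[CH2:8]` the aldehyde group sits on C3, and C8 is the methylene end. The product `CC[C@H:4]1[CH:2]=[CH:1][CH2:7][C@H:3](C=O)[CH2:8]1` is a ring of six atoms. C7-C3 forms and C4-C8 forms. C7-C1, C2-C4 and C3-C8 each drop to a single bond, and C1-C2 rises to a double bond.

How high would the climb be, judged from the structures alone? The forecaster reasoned that the aldehyde group helps the two-carbon partner to react. It thought that the ethyl group on C4 would point inward and get in the way of the approach. The barrier was expected to lie some way above that of a chain with no such group. The reaction energy should be strongly negative, the forecaster argued, since two pi bonds are traded for two sigma bonds.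

A convention comes before any number: unless something else is named, an energy here is an electronic energy at ωB97M-V/def2-TZVP on geometries from B3LYP-D3(BJ)/def2-SVP in the gas phase, and a barrier is counted from the separated molecules. For the saddle point, an endo arrangement with a ring of six reacting atoms, the calculation finds a barrier of 20.6 kcal/mol in electronic energy above the separated molecules at ωB97M-V/def2-TZVP//B3LYP-D3(BJ)/def2-SVP in the gas phase. On the height of the climb: the blind forecast of 21.0 kcal/mol for the barrier in electronic energy above the separated molecules at ωB97M-V/def2-TZVP//B3LYP-D3(BJ)/def2-SVP in the gas phase came out 0.4 kcal/mol too high, which counts as a hit. The blind forecast of -39.0 kcal/mol for the reaction energy in electronic energy between the separate, relaxed molecules of the two sides at ωB97M-V/def2-TZVP//B3LYP-D3(BJ)/def2-SVP in the gas phase came out 6.2 kcal/mol too high.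

What becomes of this number when the kind of energy is changed? As to zero-point energy, going from electronic energy to electronic energy with zero-point energy at B3LYP-D3(BJ)/def2-SVP in the gas phase raises the barrier, counted from the separated molecules, by 2.3 kcal/mol. The enthalpy of activation is the difference in heat content between the saddle point and the starting point, thermal terms included. For that kind, going from electronic energy to enthalpy at B3LYP-D3(BJ)/def2-SVP in the gas phase raises the barrier, counted from the separated molecules, by 1.2 kcal/mol. The free energy comes next, and going from electronic energy to free energy (harmonic, 1 atm) at B3LYP-D3(BJ)/def2-SVP in the gas phase raises the barrier, counted from the separated molecules, by 15.8 kcal/mol. With the low modes treated separately and the standard state changed, the same saddle point carries a barrier of 34.7 kcal/mol in free energy (low modes after Grimme, 1 M) above the separated molecules at ωB97M-V/def2-TZVP//B3LYP-D3(BJ)/def2-SVP in the gas phase.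

From where else can one count? The two partners form a complex, and from it the computed value is a barrier of 20.2 kcal/mol in electronic energy above the complex of the two partners at ωB97M-V/def2-TZVP//B3LYP-D3(BJ)/def2-SVP in the gas phase.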